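`C[C:1](=[C:9]=N)/[CH:3]=[CH:4]\C`

On the reactant as drawn, C1 carries a methyl group and is joined to C3 on one side, while its double bond runs to C9 on the other. C9 carries the nitrogen with its hydrogen. C3 bears one hydrogen and has a double bond to C4, and C4 carries the second methyl group. The step as drawn is `C[C:1](=[C:9]=N)/[CH:3]=[CH:4]\C>>[H]/N=[C:9]1/[C:1]2(C)[CH:3]1[CH:4]2C`. Two bonds form, C1-C4 and C3-C9. C1-C9 drops to a single bond, and so does C3-C4. The drawn product has two three-membered rings that share one bond.

From these structures the forecaster reasoned that the cage would lie well above the reactant, and it expected a late transition state that would look like the product. The forecaster argued that C9 would be the electrophilic site and that C3 would be the nucleophilic partner within reach of it. C3-C9 should therefore form first, with negative charge spread onto the nitrogen and positive charge left on C4 beside its methyl group. C1-C4 should then close the second ring. The forecaster concluded that the path would run in two stages, even with a single transition state on it. The forecaster reasoned that the barrier would have to pay for an uphill reaction, a forbidden orbital pattern and the pulling of a flat chain into a puckered cage.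

What follows is electronic energy at B3LYP-D3(BJ)/def2-SVP in the gas phase wherever nothing else is named, with each barrier counted from the minimum at the reactant end of the path. The bond orders are of Wiberg's kind, in the IAO basis and the charges are IAO charges. The bonds to look at are C1-C4 and C3-C9. In the calculation, at 1% of the stretch of the path in which the bonds change the electronic energy at B3LYP-D3(BJ)/def2-SVP in the gas phase is 23.7 kcal/mol above the minimum at the reactant end of the path, with C1-C4 at 2.43 Å (bond order 0.03), C3-C9 at 2.09 Å (0.11).

Where does the transition state lie? The transition state comes at 52% of the stretch of the path in which the bonds change. How far have C1-C4 and C3-C9 come there? At 52% of the stretch of the path in which the bonds change the electronic energy at B3LYP-D3(BJ)/def2-SVP in the gas phase is 62.9 kcal/mol above the minimum at the reactant end of the path, with C1-C4 at 2.22 Å (bond order 0.42), C3-C9 at 1.56 Å (0.80). The blind forecast that the transition state would be late holds: judged by how far the bond changes have come, the transition state is late.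

Now the height of the climb. The calculation reports a barrier in electronic energy above the minimum at the reactant end of the path at ωB97M-V/def2-TZVP//B3LYP-D3(BJ)/def2-SVP in the gas phase that comes to 64.4 kcal/mol. The path's own figure is a barrier in electronic energy above the minimum at the reactant end of the path at B3LYP-D3(BJ)/def2-SVP in the gas phase that comes to 62.9 kcal/mol. The blind forecast of 47.0 kcal/mol for the barrier in electronic energy above the minimum at the reactant end of the path at B3LYP-D3(BJ)/def2-SVP in the gas phase was 15.9 kcal/mol too low.

Do C1-C4 and C3-C9 change together or one after the other? The blind forecast that C3-C9 would change before C1-C4 along the path holds: along the path C3-C9 changes before C1-C4. C3-C9 reaches half of its change at 32% of the stretch of the path in which the bonds change, and C1-C4 reaches half of its change at 58% of that stretch. Concerning the shape of the path, the blind forecast that the path would run in two stages does not hold: the path has a single stage.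

The closing look goes to C1-C4 and C3-C9 again. At 100% of the stretch of the path in which the bonds change the electronic energy at B3LYP-D3(BJ)/def2-SVP in the gas phase is 32.1 kcal/mol above the minimum at the reactant end of the path, with C1-C4 at 1.54 Å (bond order 0.91), C3-C9 at 1.47 Å (0.99). The point at 100% of that stretch is not the path's end: its energy stands 12.3 kcal/mol above the minimum at the product end of the path. The calculation puts the whole step at a 19.8 kcal/mol reaction energy in electronic energy between the minima at the two ends of the path at B3LYP-D3(BJ)/def2-SVP in the gas phase.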